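Two groups mark the reacting atoms of this ketone, `C[C@H:4]1[CH:2]=[C:9](c2ccncc2)[CH2:3][C:7]1=[O:5]`: a methyl group on C4 and a pyridyl ring on C9. The carbonyl carbon C7 carries O5 and has two carbon neighbours, C4 and C3. C4 bears the methyl group and one hydrogen, and it is a stereocentre as drawn. C3 is a methylene carbon with two hydrogens. C2 bears one hydrogen and is joined by a double bond to C9. C9 bears the pyridyl ring, attached through the ring carbon opposite the pyridine nitrogen, and has C3 as its third neighbour. Going round from C7 through C4, C2, C9 and C3 and back to C7 gives a five-membered ring of carbon atoms. C4 and C3 stand between the carbonyl carbon and the two carbons of the double bond. The step as drawn is `C[C@H:4]1[CH:2]=[C:9](c2ccncc2)[CH2:3][C:7]1=[O:5]>>C/[CH:4]=[CH:2]/[C:9](c1ccncc1)=[CH2:3].[C-:7]#[O+:5]`. As drawn, from left to right, this step is a cheletropic loss of carbon monoxide from a cyclic ketone to a diene.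

Two bonds break, C4-C7 and C3-C7, and both belong to C7. That atom leaves the ring with O5 as carbon monoxide, `[C-:7]#[O+:5]`. No bond forms between atoms that were unbonded in the ketone. The four remaining ring carbons stay linked as an open chain, C4, C2, C9 and C3, in the diene `[CH2:3]=[C:9](/[CH:2]=[CH:4]/C)c1ccncc1`. Along this chain, C4-C2 rises to a double bond, C9-C3 rises to a double bond, and C2-C9 drops to a single bond. C7-O5, a double bond in the ketone, rises to the triple bond of carbon monoxide. No hydrogen moves: C4 and C2 keep one each, and C3 keeps two. In the diene, the methyl group stands on C4, which has become an alkene carbon, and the double bond C4-C2 is drawn with the E configuration. The pyridyl ring stays on C9, an inner carbon of the diene, and C3 is its methylene end. One molecule enters the step, and two molecules leave it.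

Energies are electronic, at B3LYP-D3(BJ)/def2-SVP in the gas phase, counted from the minimum at the reactant end of the path; how far a bond has come means the share made of its change in Wiberg bond order between the path's two ends. 52.6 kcal/mol up to the saddle point, +28.4 kcal/mol from end to end of the path. The saddle point in numbers: C4-C7 2.18 Å (bond order 0.36) and C3-C7 2.06 Å (bond order 0.44). At the saddle point the two breaking bonds have come 58% of their way on the mean; its class, 333 steps computed alike, has a median of 58%, with eight of ten from 56% to 60%: this step lies inside that span. These steps split at their median reaction energy, +28.4 kcal/mol: the less uphill half has its saddle points at a median of 57%, the other half at 58%: within a point of each other: in this class the two halves do not part; this step is of the less uphill half. Taken class by class, 87 classes computed alike: the classes' saddle points lie at a median of 27% in the third with the most downhill median reaction energies (-107.9 kcal/mol to -31.5 kcal/mol), 39% in the middle third, 51% in the third at the uphill end (-9.5 kcal/mol to +39.7 kcal/mol); this step's class, at +28.4 kcal/mol, belongs to the last third; for related steps textbooks know this direction, the more downhill the earlier the saddle point, as the Hammond postulate. Eight of ten or more of the steps of this step's class keep within 2 points of its median; allow for as much on a next step of the class. With the geometries unchanged, a better level, ωB97M-V/def2-TZVP, gives this step a reaction energy of +23.8 kcal/mol. At ωB97M-V/def2-TZVP the median reaction energy for this step's class would be about +24 kcal/mol in place of +28.4 kcal/mol.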